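`CO[B:5](OC)[CH2:4][CH:1]=[CH2:2].c1coc([CH:7]=[O:9])n1`

Two methoxy groups sit on B5. The allyl chain runs from B5 through C4 and C1 to C2. C7 is the aldehyde carbon, double-bonded to O9 and joined to an oxazole ring. I write the step down: `CO[B:5](OC)[CH2:4][CH:1]=[CH2:2].c1coc([CH:7]=[O:9])n1>>CO[B:5](OC)[O:9][C@@H:7](c1ncco1)[CH2:2][CH:1]=[CH2:4]`

The step drawn here, read from left to right, is an allylboration of an aldehyde.

I commit to the changes. C2-C7 forms, B5-O9 forms, and C4-B5 breaks. C1-C4 rises to a double bond. C2-C1 drops to a single bond. O9-C7 drops to a single bond. At the transition state the reacting atoms form a ring of six atoms, in a boat shape.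

How high should this climb be? One would expect bond making and bond breaking to balance in that ring. The forecaster reasoned that the two methoxy groups would blunt the Lewis acidity of boron and raise the barrier. It reasoned that the oxazole ring would make the aldehyde more electrophilic and partly compensate. The forecaster expected the boat to lie above a chair arrangement. For the overall change, the forecaster reasoned that a strong boron-oxygen bond and a carbon-carbon bond would be made while a weaker carbon-boron bond and a pi bond would be spent. That exchange should run downhill.

I want a height now. The level is ωB97M-V/def2-TZVP//B3LYP-D3(BJ)/def2-SVP in the gas phase and the energies are given in electronic energy, unless something else is named; a barrier is counted from the separated molecules. In the calculation, the climb comes out as a 10.9 kcal/mol barrier in electronic energy above the separated molecules at ωB97M-V/def2-TZVP//B3LYP-D3(BJ)/def2-SVP in the gas phase. On the height of the saddle point, the blind forecast of 22.0 kcal/mol for the barrier in electronic energy above the separated molecules at ωB97M-V/def2-TZVP//B3LYP-D3(BJ)/def2-SVP in the gas phase came out 11.1 kcal/mol too high.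

I go through the kinds of energy in turn. Zero-point energy comes next, and I get a 12.1 kcal/mol barrier in electronic energy with zero-point energy above the separated molecules at ωB97M-V/def2-TZVP//B3LYP-D3(BJ)/def2-SVP in the gas phase. Enthalpy gives an 11.1 kcal/mol barrier in enthalpy above the separated molecules at ωB97M-V/def2-TZVP//B3LYP-D3(BJ)/def2-SVP in the gas phase. Then comes free energy, with a 27.7 kcal/mol barrier in free energy (harmonic, 1 atm) above the separated molecules at ωB97M-V/def2-TZVP//B3LYP-D3(BJ)/def2-SVP in the gas phase.

Soft vibrations need a word. Grimme's treatment places each vibration's entropy between that of a harmonic oscillator and that of a free rotor, the softer the vibration the closer to the rotor, while zero-point energy and enthalpy stay harmonic. With that treatment I get a 27.3 kcal/mol barrier in free energy (low modes after Grimme, 1 atm) above the separated molecules at ωB97M-V/def2-TZVP//B3LYP-D3(BJ)/def2-SVP in the gas phase. The standard state comes next, and the harmonic treatment yields a 25.8 kcal/mol barrier in free energy (harmonic, 1 M) above the separated molecules at ωB97M-V/def2-TZVP//B3LYP-D3(BJ)/def2-SVP in the gas phase. The treatment after Grimme yields a 25.4 kcal/mol barrier in free energy (low modes after Grimme, 1 M) above the separated molecules at ωB97M-V/def2-TZVP//B3LYP-D3(BJ)/def2-SVP in the gas phase.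

Now the zero of the count. The two partners can also start as a complex. That zero gives a 15.8 kcal/mol barrier in electronic energy above the complex of the two partners at ωB97M-V/def2-TZVP//B3LYP-D3(BJ)/def2-SVP in the gas phase. For free energy with the soft vibrations treated as above, it gives an 18.4 kcal/mol barrier in free energy (low modes after Grimme, 1 atm) above the complex of the two partners at ωB97M-V/def2-TZVP//B3LYP-D3(BJ)/def2-SVP in the gas phase. How far apart do the two zeros lie? Counted from the complex of the two partners the barrier in electronic energy at B3LYP-D3(BJ)/def2-SVP in the gas phase is 7.6 kcal/mol higher than counted from the separated molecules. One caution: in a basis of this size each partner borrows the other's basis functions once the two are close, which lowers the complex and the transition state by a few kcal/mol against the separated molecules (basis-set superposition).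

Where does the step lead? The path ends with a reaction energy of -39.3 kcal/mol in electronic energy between the minima at the two ends of the path at ωB97M-V/def2-TZVP//B3LYP-D3(BJ)/def2-SVP in the gas phase. I also have a reaction energy of -36.7 kcal/mol in electronic energy between the minima at the two ends of the path at B3LYP-D3(BJ)/def2-SVP in the gas phase. The two sides yield a reaction energy of -44.9 kcal/mol in electronic energy between the separate, relaxed molecules of the two sides at ωB97M-V/def2-TZVP//B3LYP-D3(BJ)/def2-SVP in the gas phase. The blind forecast of -24.0 kcal/mol for the reaction energy in electronic energy between the separate, relaxed molecules of the two sides at ωB97M-V/def2-TZVP//B3LYP-D3(BJ)/def2-SVP in the gas phase came out 20.9 kcal/mol too high.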